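`C[N+:6]([B-:9](F)(F)[CH2:1][C:2](C(F)(F)F)=[CH2:7])=[CH2:8]`

Two fluorines and the methylene carbon C1 sit on boron B9, a methyl group and the methylene carbon C8 sit on nitrogen N6, and a trifluoromethyl group sits on C2, in the step `C[N+:6]([B-:9](F)(F)[CH2:1][C:2](C(F)(F)F)=[CH2:7])=[CH2:8]>>C[N:6]([B:9](F)F)[CH2:8][CH2:7][C:2](C(F)(F)F)=[CH2:1]`. As drawn, from left to right, this step is a transfer of the allyl group from boron to the imine carbon within the adduct of an allylborane with an imine, over a ring of six, giving an aminoborane. In the reactant, B9 bears a formal negative charge and N6 a formal positive charge; the two atoms are bonded to each other, and N6 is doubly bonded to C8. C1 links boron to C2, and C2 is doubly bonded to the terminal methylene carbon C7. The new bond C7-C8 forms between the methylene ends of the two double bonds, and C1-B9 breaks. Within the allyl unit, C7-C2 drops to a single bond and C2-C1 rises to a double bond, and C1 is the terminal methylene carbon of the product. N6-C8 drops to a single bond. The product carries no formal charges: B9 has three neighbours, the two fluorines and N6, and N6 has the methyl group, boron and C8 as its three. C8 and C7 make up a two-carbon chain from nitrogen to C2. All barriers rest on electronic energies from B3LYP-D3(BJ)/def2-SVP; every barrier is taken from the reactant at its lowest located minimum; every structure stays as optimised in the gas phase; a solvent model changes the energy alone. In the gas phase this step's barrier is 9.4 kcal/mol; in a conductor-like polarizable continuum model of acetonitrile it is 10.1 kcal/mol; that makes a shift of +0.7 kcal/mol. Taking the 81 counted steps of the class together, a median shift of +2.1 kcal/mol is found, and a span of +0.9 kcal/mol to +3.2 kcal/mol for eight of ten; this step is one of the counted; it lies below that span. Should a further step of the class come up, add 2.1 kcal/mol to its barrier in the gas phase to estimate the one in the conductor-like model of acetonitrile, the margin being 1.2 kcal/mol, the span's greatest distance from the median; the margin tells how well the one medium's barrier can stand in for the other's, nothing on the continuum model's accuracy; more than half of the median shift is margin here (1.2 kcal/mol of 2.1 kcal/mol): the direction carries to a further step, the size much less so. Carried out on this step, the rule gives 9.4 kcal/mol plus 2.1 kcal/mol, that is 11.5 kcal/mol, while the conductor-like model of acetonitrile gives 10.1 kcal/mol, so that 1.4 kcal/mol lies between the two, outside the margin; had nothing been added, only 0.7 kcal/mol would lie between the two: this step is served better without the rule.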